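Student: My paper quotes one barrier for this cycloaddition; how does that number depend on the level it is quoted at?

Tutor: Let us look at the molecules before any number. The diene `O=[N+]([O-])/[CH:3]=[CH:6]/[CH:4]=[CH2:7]` carries a nitro group on C3, at one end of the chain C3, C6, C4, C7; the other end, C7, is a plain methylene. In the alkene `O=C(C(F)(F)F)[CH:8]=[CH2:9]`, C8 bears a carbonyl group that has a trifluoromethyl group on its other side, and C9 is again a plain methylene. To reach `O=C(C(F)(F)F)[C@H:8]1[CH2:7][CH:4]=[CH:6][C@@H:3]([N+](=O)[O-])[CH2:9]1`, two new bonds are needed. C7-C8 forms and C3-C9 forms. C4-C6 rises to a double bond. C7-C4 drops to a single bond, C6-C3 drops to a single bond and C8-C9 drops to a single bond. The methylene end of the diene is thus joined to the carbon that bears the carbonyl group, and the carbon with the nitro group to the methylene of the alkene. At the saddle point the reacting atoms form a ring of six atoms, endo, with the diene s-cis.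

The saddle point and the minima on both sides were optimised at B3LYP-D3(BJ)/def2-SVP; every other level is a single point on those structures. A convention is needed here: unless something else is named, an energy here is an electronic energy at B3LYP-D3(BJ)/def2-SVP in the gas phase, and a barrier is counted from the separated molecules.

What does a change of level do to the barrier? How does the dispersion term enter? Within the geometry's own level, at B3LYP-D3(BJ)/def2-SVP, in electronic energy, the D3(BJ) dispersion term lowers the barrier, counted from the separated molecules, by 10.8 kcal/mol. Next, going from B3LYP-D3(BJ)/def2-SVP to B3LYP/6-31G(d)//B3LYP-D3(BJ)/def2-SVP, in electronic energy in the gas phase, raises the barrier, counted from the separated molecules, by 11.0 kcal/mol. Turning to another family of levels, going from B3LYP-D3(BJ)/def2-SVP to M06-2X/6-31G(d)//B3LYP-D3(BJ)/def2-SVP, in electronic energy in the gas phase, raises the barrier, counted from the separated molecules, by 2.4 kcal/mol. With the other basis set, going from B3LYP-D3(BJ)/def2-SVP to M06-2X/def2-TZVP//B3LYP-D3(BJ)/def2-SVP, in electronic energy in the gas phase, raises the barrier, counted from the separated molecules, by 6.2 kcal/mol. Finally, going from B3LYP-D3(BJ)/def2-SVP to PBE0-D3(BJ)/def2-TZVP//B3LYP-D3(BJ)/def2-SVP, in electronic energy in the gas phase, raises the barrier, counted from the separated molecules, by 2.2 kcal/mol.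

Now the heights themselves: the barrier in electronic energy above the separated molecules in the gas phase, always with the saddle point and the minima on both sides as optimised at B3LYP-D3(BJ)/def2-SVP, comes to 6.4 kcal/mol at B3LYP-D3(BJ)/def2-SVP, 17.4 kcal/mol at B3LYP/6-31G(d), 17.3 kcal/mol at B3LYP/def2-SVP, 8.8 kcal/mol at M06-2X/6-31G(d), 12.7 kcal/mol at M06-2X/def2-TZVP and 8.6 kcal/mol at PBE0-D3(BJ)/def2-TZVP.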